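`[H]/N=[CH:9]\[C:3](N)=[CH:8]/N`

The job is to make C8-H9 and break C9-H9 within one molecule, `[H]/N=[CH:9]\[C:3](N)=[CH:8]/N>>N=[C:9]=[C:3](N)[CH2:8]N`. A carbon-hydrogen bond forms, a carbon-hydrogen bond breaks, a carbon-carbon single bond becomes a double bond and a carbon-carbon double bond becomes a single bond: this pattern the step shares with the other members of its class, steps that start from one molecule, all from a public data set, all recomputed alike. Membership goes by the changing bonds and by which of them share an atom, not by what else the molecule bears; the largest member has 8 non-hydrogen atoms. The reactant is an open chain of three carbons, C9, C3 and C8, with a nitrogen on each of them. C9 is an imine carbon: it bears H9 and a double bond to a nitrogen that carries one hydrogen of its own, and a single bond links it to C3. C3, the middle carbon, bears an amino group and a double bond to C8. C8 bears one hydrogen and a second amino group. The two outer carbons, C9 and C8, are not bonded to each other; each is bonded to C3. H9 has to cross from one outer carbon to the other, over C3. At the saddle point, C3, C8, C9 and H9 form a ring of four atoms. C3-C9 rises to a double bond, and C3-C8 drops to a single bond. What is new in the product is a ketenimine, with C9 bearing no hydrogen and doubly bonded on both sides, and a methylene carbon at C8 that bears H9, a second hydrogen and its amino group. C3 bears its amino group on the new double bond. On geometries from B3LYP-D3(BJ)/def2-SVP throughout: electronic energies in the gas phase, with barriers from the minimum at the reactant end of the path. +3.5 kcal/mol: by so much this step's barrier moves from B3LYP-D3(BJ)/def2-SVP, 74.6 kcal/mol, to ωB97M-V/def2-TZVP, 78.1 kcal/mol. For that change the class's median is +2.6 kcal/mol over 194 steps computed alike; eight of ten lie between +1.6 kcal/mol and +4.5 kcal/mol; this step lies inside that span. With the median of the class added, the barrier at B3LYP-D3(BJ)/def2-SVP met the one at ωB97M-V/def2-TZVP within 1.9 kcal/mol in eight of ten or more of the counted steps; the same sum and allowance serve for a next step computed alike. If nothing is added, this step's barrier at B3LYP-D3(BJ)/def2-SVP is 3.5 kcal/mol off the one at ωB97M-V/def2-TZVP; the sum with the median, 77.2 kcal/mol, is 0.9 kcal/mol off, within the allowance. This step is one of the 194 steps counted.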